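What is the barrier of the step `CO[C@@H:7]1[C:4](=O)[CH:9]=[C:1]1C(F)F>>CO/[CH:7]=[C:1](\C(F)F)[CH:9]=[C:4]=O`, counted from each starting point, at each level and in each medium?

The reactant is built on a four-membered ring. Within that ring, C7 bears the methoxy group and a hydrogen, and it is bonded to the carbonyl carbon C4 and to C1. C1 bears the difluoromethyl group and is doubly bonded to C9, which carries a hydrogen and closes the ring to C4. On the way to the product, C4-C7 breaks, C1-C7 rises to a double bond, C9-C1 drops to a single bond and C4-C9 rises to a double bond. C4 thus ends as the central carbon of a ketene, with its oxygen still attached. As drawn, from left to right, this step is an electrocyclic ring opening of a cyclobutenone to a vinylketene.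

From these structures the forecaster reasoned that the methoxy group on C7 should lower the barrier by donating into the breaking bond as it lengthens. It reasoned that the same group should stabilize the new double bond to C1. It thought that the difluoromethyl group on C1 would add a slight stabilization of the conjugated framework by polarization. The forecaster reasoned that opening the ring would release energy and that a ketene in place of a ketone would offset part of it. It expected the methoxy group to help the product as well, and it concluded that the step should be exothermic on balance.

Barriers are counted from the reactant at its lowest located minimum; unless something else is named they are given in electronic energy, in the gas phase, at ωB97M-V/def2-TZVP//B3LYP-D3(BJ)/def2-SVP. For the saddle point of this step, the calculation gives a barrier in electronic energy above the reactant at its lowest located minimum at ωB97M-V/def2-TZVP//B3LYP-D3(BJ)/def2-SVP in the gas phase that comes to 25.2 kcal/mol. The blind forecast of 27.0 kcal/mol for the barrier in electronic energy above the reactant at its lowest located minimum at ωB97M-V/def2-TZVP//B3LYP-D3(BJ)/def2-SVP in the gas phase lies 1.8 kcal/mol over the calculated value and counts as a hit. The balance between the two ends of the step is a reaction energy in electronic energy between the separate, relaxed molecules of the two sides at ωB97M-V/def2-TZVP//B3LYP-D3(BJ)/def2-SVP in the gas phase that comes to -5.1 kcal/mol. On the balance of the whole step, the blind forecast of -4.0 kcal/mol for the reaction energy in electronic energy between the separate, relaxed molecules of the two sides at ωB97M-V/def2-TZVP//B3LYP-D3(BJ)/def2-SVP in the gas phase lies 1.1 kcal/mol over the calculated value and counts as a hit.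

Another starting point yields a barrier in electronic energy above the minimum at the reactant end of the path at ωB97M-V/def2-TZVP//B3LYP-D3(BJ)/def2-SVP in the gas phase that comes to 23.8 kcal/mol.

The level of theory comes next. Keeping the structures of the saddle point and of the minima on both sides as B3LYP-D3(BJ)/def2-SVP gave them, the barrier in electronic energy above the reactant at its lowest located minimum in the gas phase is 21.5 kcal/mol at B3LYP-D3(BJ)/def2-SVP, 22.1 kcal/mol at B3LYP-D3(BJ)/6-31G(d), 24.6 kcal/mol at M06-2X/def2-TZVP and 25.2 kcal/mol at ωB97M-V/def2-TZVP. Against the level that supplied the geometries, going from B3LYP-D3(BJ)/def2-SVP to B3LYP-D3(BJ)/6-31G(d)//B3LYP-D3(BJ)/def2-SVP, in electronic energy in the gas phase, moves the barrier, counted from the reactant at its lowest located minimum, by 0.6 kcal/mol, which counts as about the same. Going from B3LYP-D3(BJ)/def2-SVP to M06-2X/def2-TZVP//B3LYP-D3(BJ)/def2-SVP, in electronic energy in the gas phase, raises the barrier, counted from the reactant at its lowest located minimum, by 3.2 kcal/mol.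

The continuum media come last. For the polar solvent, going from the gas phase to a conductor-like polarizable continuum model of acetonitrile at B3LYP-D3(BJ)/def2-SVP, in electronic energy, moves the barrier, counted from the reactant at its lowest located minimum, by 0.1 kcal/mol, which counts as about the same, and going from the gas phase to the SMD (solvation model based on density) continuum model of acetonitrile at B3LYP-D3(BJ)/def2-SVP, in electronic energy, moves the barrier, counted from the reactant at its lowest located minimum, by 0.5 kcal/mol, which counts as about the same. For the second solvent, going from the gas phase to a conductor-like polarizable continuum model of toluene at B3LYP-D3(BJ)/def2-SVP, in electronic energy, moves the barrier, counted from the reactant at its lowest located minimum, by 0.1 kcal/mol, which counts as about the same, and going from the gas phase to the SMD (solvation model based on density) continuum model of toluene at B3LYP-D3(BJ)/def2-SVP, in electronic energy, moves the barrier, counted from the reactant at its lowest located minimum, by 0.6 kcal/mol, which counts as about the same.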